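In `C[C:4](=O)[O:5][N-:1][C:7](=[O:9])[C:3]1(C=O)CC1>>C[C:4](=O)[O-:5].O=C[C:3]1([N:1]=[C:7]=[O:9])CC1` you have three bonds to account for: C3-N1 forms, while C3-C7 and N1-O5 break. As drawn, from left to right, this step is a Lossen rearrangement of an O-acyl hydroxamate anion to an isocyanate and a carboxylate ion.

Now read the structures with me. The reactant carries a three-membered carbon ring. C3 belongs to that ring, bears the formyl group and is bonded to the carbonyl carbon C7. N1 stands next to C7, carries the formal negative charge and is bonded to O5, which holds the acetyl group through C4. In the product, C7-N1 rises to a double bond, and the formal charge ends on O5 of the carboxylate. C3 has to trade C7 for N1 as its partner, and the carboxylate has to leave. So what should you ask? Does N1-O5 change first, or does the shift of C3 start first?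

Take the lengths. You begin with C3-C7 at 1.52 Å at the reactant end of the path and N1-O5 at 1.45 Å. The calculation then locates C3-N1 at 1.95 Å and C3-C7 at 1.67 Å and N1-O5 at 2.17 Å at the transition state. For scale, the finished bond stands at C3-N1 at 1.41 Å at the product end of the path.

Bond orders are Wiberg bond orders in the IAO basis and charges are IAO charges, at B3LYP-D3(BJ)/ma-def2-SVP (with p functions on hydrogen). How far has each bond come? N1-O5 has made 74% of its change in bond order at the transition state, while C3-N1 has made 34% of its change in bond order and C3-C7 has made 37% of its change in bond order. As for the sequence, along the path N1-O5 changes before C3-N1. Along the path C3-C7 and C3-N1 change together. Along the path the bonds change in one stage. Where does that place the saddle point? On average the three forming and breaking bonds stand at 48% of their change in bond order at the transition state, and this is a central transition state.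

And the charge, where has it gone by then? On the nitrogen you find a charge of -0.39 e on N1 at the reactant end of the path against a charge of -0.29 e on N1 at the transition state. On the oxygen you find a charge of -0.28 e on O5 at the reactant end of the path against a charge of -0.60 e on O5 at the transition state.

How high is the climb? Unless something else is named, an energy here is a free energy (harmonic, 1 M) at ωB97M-V/def2-TZVP on geometries from B3LYP-D3(BJ)/ma-def2-SVP (with p functions on hydrogen) in a conductor-like polarizable continuum model of water and a barrier is counted from the reactant at its lowest located minimum; the geometries were optimised in that medium too. For this step the calculation gives a 29.1 kcal/mol barrier at ωB97M-V/def2-TZVP//B3LYP-D3(BJ)/ma-def2-SVP (with p functions on hydrogen) in a conductor-like polarizable continuum model of water, in free energy (harmonic, 1 M), above the reactant at its lowest located minimum. And where does the step end? The two products come out with a reaction energy of -37.0 kcal/mol at ωB97M-V/def2-TZVP//B3LYP-D3(BJ)/ma-def2-SVP (with p functions on hydrogen) in a conductor-like polarizable continuum model of water, in free energy (harmonic, 1 M), between the separate, relaxed molecules of the two sides.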